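Notes to self on a pair that differs in one group. The hydrogen member is `[H]/N=C(C)\C(C)=N/C=C` and the methyl member is `[H]/N=C(C)\C(C)=N/C(=C)C`; with labels the reaction of the hydrogen member is `C=[CH:1]/[N:2]=[C:9](C)\[C:4](C)=[N:3]/[H]>>C[C:9]#[N:2].C[C:4]#[N:3].C=[CH2:1]`. Reading the drawing: C1 is a vinyl carbon bonded to N2, N2 is double-bonded to C9, C9 is single-bonded to C4, C4 is double-bonded to N3, and N3 carries H3. C9 and C4 each carry a methyl group in both members. Between reactant and products C1-H3 forms, while N3-H3 breaks, C9-C4 breaks and C1-N2 breaks. The products are two acetonitrile molecules and an alkene. The six reacting atoms make a ring at the saddle point. The varied group sits directly on C1, an atom that gains one bond and gives up another.

From the structures alone, the forecaster reasoned that a methyl group on C1 would press against its neighbours in the reactant and that some of this would be released at the saddle point. It also expected C1 to become somewhat electron-deficient there, a situation that a methyl group should stabilise. The forecaster argued that the alkene with one substituent more should pull the product side down and that part of this would be felt at the saddle point. A harder approach of H3 to a substituted carbon was expected to offset only part of these gains.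

Conventions before any energy: the level is B3LYP-D3/TZVP in the gas phase and the energies are given in electronic energy, unless something else is named; a barrier is counted from the reactant as the data set optimised it on its own. The energies are the RGD1 data set's own, at B3LYP-D3/TZVP; the set assigned each saddle point to its reaction with a trained classifier and reports no path followed from any of them at a DFT level; bond orders and charges are ours, at B3LYP-D3(BJ)/def2-SVP on the data set's geometries. On the two barriers: the barrier in electronic energy at B3LYP-D3/TZVP in the gas phase (above the reactant as the data set optimised it on its own) of the methyl member and that of the hydrogen member lie 0.5 kcal/mol apart, which counts as about the same. On the barriers side by side: the blind forecast that the methyl member would have the lower barrier does not hold: the barrier in electronic energy at B3LYP-D3/TZVP in the gas phase (above the reactant as the data set optimised it on its own) for the hydrogen member, 75.9 kcal/mol, and that for the methyl member, 75.4 kcal/mol, are about the same.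

Now the two saddle points, beginning with the bonds at C1. For what follows, by bond order is meant the Wiberg bond order in the IAO basis, by charge the IAO charge, at B3LYP-D3(BJ)/def2-SVP on the data set's geometries. For the hydrogen member, C1-H3 is further along than C9-C4 at the transition state of the hydrogen member, and at the transition state of the hydrogen member, C9-C4 is less advanced than N3-H3. For the methyl member, C1-H3 and C1-N2 are about equally far along at the transition state of the methyl member, and N3-H3 and C1-N2 are about equally far along at the transition state of the methyl member. Against the carbon-carbon bond of that member, C1-H3 is further along than C9-C4 at the transition state of the methyl member, and C1-N2 is further along than C9-C4 at the transition state of the methyl member. On position, the transition state is late in both members.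

Next the charges. At the substituted carbon, the charge on C1 at the transition state of the methyl member, -0.02 e, is more positive than that at the transition state of the hydrogen member, -0.18 e. Its neighbour carries -0.20 e on N2 at the transition state of the hydrogen member and -0.22 e on N2 at the transition state of the methyl member. For the rest, the two members are about the same in the mean share of their change in bond order that the four forming and breaking bonds have made, the charge on H3, the charge on N3, the charge on C4, the charge on C9 and the synchronicity, all at the transition state. As for the product side, the reaction energy in electronic energy at B3LYP-D3/TZVP in the gas phase (between the molecules of the two sides, each as the data set optimised it on its own) for the hydrogen member, 6.1 kcal/mol, and that for the methyl member, 6.0 kcal/mol, are about the same.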